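In `CCC(=O)[N-:9][N+:2](C)=[CH2:7].FC(F)C[C:6]#[CH:3]>>CCC(=O)[N:9]1[N:2](C)[CH2:7][C:6](CC(F)F)=[CH:3]1` two bonds have to be made, C7-C6 and N9-C3, and the drawing marks none as broken outright. The step drawn here, read from left to right, is a 1,3-dipolar cycloaddition of an azomethine imine to an alkyne.

The discussion can begin with what the formulae alone disclose. In the azomethine imine `[CH2:7]=[N+:2](C)[N-:9]C(=O)CC`, N9 carries the formal negative charge and the propanoyl group, while N2 carries the formal positive charge and a methyl group and is double-bonded to the methylene carbon C7. The alkyne `[CH:3]#[C:6]CC(F)F` ends in C3, which carries a hydrogen, and its inner carbon C6 bears the difluoroethyl group. The new bonds therefore join the two ends of the azomethine imine, C7 and N9, to the two alkyne carbons: C7 goes to the substituted carbon C6, and N9 goes to the terminal carbon C3.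

The product `CCC(=O)[N:9]1[CH:3]=[C:6](CC(F)F)[CH2:7][N:2]1C` displays that connectivity. Read around its ring, the atoms run N9, N2, C7, C6, C3 and back to N9. N2 keeps its methyl group and N9 its propanoyl group, while C6 still bears the difluoroethyl group and C3 its hydrogen. C7-N2 drops to a single bond. C6-C3 is drawn triple in the alkyne and double in the product. The product as drawn contains a five-membered ring and bears no formal charges.

What remains open concerns energy and position along the path, and for both the discussion turns to the calculation. What follows is electronic energy at B3LYP-D3(BJ)/def2-SVP in the gas phase, with each barrier counted from the complex of the two partners, wherever nothing else is named. By bond order is meant the Wiberg bond order in the IAO basis, by charge the IAO charge.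

How high is the barrier to joining C7 to C6 and N9 to C3? The calculation gives an 11.8 kcal/mol barrier at B3LYP-D3(BJ)/def2-SVP in the gas phase, in electronic energy, above the complex of the two partners. Right beside it stands a 15.3 kcal/mol barrier at ωB97M-V/def2-TZVP//B3LYP-D3(BJ)/def2-SVP in the gas phase, in electronic energy, above the complex of the two partners.

Where on the stretch in which the bonds change does the transition state lie? 34% of the stretch of the path in which the bonds change lies before the transition state. The two bonds to read there are C7-C6 and N9-C3: 34% of the way along the stretch of the path in which the bonds change, the electronic energy at B3LYP-D3(BJ)/def2-SVP in the gas phase lies 11.8 kcal/mol above the complex of the two partners; C7-C6 measures 2.26 Å (bond order 0.29), N9-C3 measures 2.26 Å (0.26).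

How far have the changes at C7, C6, N9 and C3 come at the transition state? Judged by how far the bond changes have come at the transition state, 26% on average (under 40% early, over 60% late), the transition state is early; the per cent of the stretch says where it lies on the way, which is another measure. Along the path the bonds change in one stage.

Once more the bonds to read are C7-C6 and N9-C3: 98% of the way along the stretch of the path in which the bonds change, the electronic energy at B3LYP-D3(BJ)/def2-SVP in the gas phase lies 39.8 kcal/mol below the complex of the two partners; C7-C6 measures 1.53 Å (bond order 0.97), N9-C3 measures 1.54 Å (1.00).

The path goes on beyond the point at 98% of that stretch: the energy there is still 19.3 kcal/mol above the minimum at the product end of the path. The step as a whole comes out with a -59.1 kcal/mol reaction energy at B3LYP-D3(BJ)/def2-SVP in the gas phase, in electronic energy, between the minima at the two ends of the path.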